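Let me start at the reactant end, with the structures as drawn. The reaction is `Cl[C:5]#[N+:4][N-:1]c1ccccc1.C[C:9]#[C:3]CO>>C[c:9]1[n:1](-c2ccccc2)[n:4][c:5](Cl)[c:3]1CO`. The step drawn here, read from left to right, is a 1,3-dipolar cycloaddition of a nitrile imine to an alkyne.

I take the left side atom by atom. In `Cl[C:5]#[N+:4][N-:1]c1ccccc1` a chlorine sits on C5, and C5 is triple-bonded to N4. N4 carries the plus charge. N1 carries the minus charge and the phenyl group. In `C[C:9]#[C:3]CO` a methyl group sits on C9, a hydroxymethyl group sits on C3, and C3-C9 is a triple bond.

Now the right side. `C[c:9]1[c:3](CO)[c:5](Cl)[n:4][n:1]1-c1ccccc1` holds a ring of five atoms. I walk round it: N1 to N4, N4 to C5, C5 to C3, C3 to C9, C9 back to N1. The phenyl group stays on N1, the chlorine on C5, the methyl group on C9, the hydroxymethyl group on C3.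

So I line the partners up. C5 and N1 are the two ends of the chain of three atoms. C3 and C9 are the two carbons of the triple bond in the other partner. Each end of the chain meets one of those carbons: C5 meets C3, N1 meets C9. Two bonds must form, C5-C3 and N1-C9. I also keep C5-N4, N4-N1 and C3-C9 in view.

I need a scale now. What follows is electronic energy at B3LYP-D3(BJ)/def2-SVP in the gas phase wherever nothing else is named, with each barrier counted from the complex of the two partners. Bond orders are Wiberg bond orders in the IAO basis.

I fix my eye on two pairs of atoms: C5 with C3, and N1 with C9. Where do these pairs stand at the opening of the stretch? At 2% of the stretch of the path in which the bonds change the electronic energy at B3LYP-D3(BJ)/def2-SVP in the gas phase is 5.9 kcal/mol above the complex of the two partners, with C5-C3 at 2.57 Å (bond order 0.08), N1-C9 at 2.76 Å (0.06).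

Where does the transition state lie? The transition state lies at 17% of the stretch of the path in which the bonds change. How far have the two forming bonds come there? The two forming bonds have made 13% of their change in bond order at the transition state, on average: by that measure (under 40% early, over 60% late) it is early; where it lies on the way, in per cent of the stretch, is another measure.

How high is it? The calculation gives a barrier of 7.1 kcal/mol in electronic energy above the complex of the two partners at B3LYP-D3(BJ)/def2-SVP in the gas phase. Beside it stands a barrier of 10.1 kcal/mol in electronic energy above the complex of the two partners at ωB97M-V/def2-TZVP//B3LYP-D3(BJ)/def2-SVP in the gas phase.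

The path runs in one stage.

I go back to my two pairs, C5 with C3 and N1 with C9. At 49% of the stretch of the path in which the bonds change the electronic energy at B3LYP-D3(BJ)/def2-SVP in the gas phase is 10.5 kcal/mol below the complex of the two partners, with C5-C3 at 1.81 Å (bond order 0.75), N1-C9 at 2.21 Å (0.49). The point at 49% of that stretch is not the path's end: its energy stands 95.4 kcal/mol above the minimum at the product end of the path. I write down a reaction energy of -105.9 kcal/mol in electronic energy between the minima at the two ends of the path at B3LYP-D3(BJ)/def2-SVP in the gas phase.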